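What sits on the reacting atoms, as drawn? The three-atom partner `[CH2:7]=[NH+:1][CH2-:5]` has two bare methylene ends, C7 and C5, joined through N1, and it carries no substituent. The alkene of the methoxymethyl member is `COCC1=CCCC1`, and the whole step reads `[CH2:7]=[NH+:1][CH2-:5].COC[C:6]1=[CH:9]CCC1>>COC[C@:6]12CCC[C@H:9]1[CH2:5][NH:1][CH2:7]2`. Two bonds form, C7-C6 and C5-C9, so a five-membered ring closes through N1, fused to the five-membered carbocycle. C6-C9 drops to a single bond and C7-N1 drops to a single bond.

Where exactly is the one change? It stands on C6, an atom that gains a bond, and C9 next to it bears a single hydrogen in both members. In the methoxymethyl member a methylene separates C6 from the oxygen. In the ethoxy member, `CCO[C:6]1=[CH:9]CCC1`, the oxygen is bonded to C6 directly. The three-atom partner and the rest of the ring are alike in the two.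

What could one claim from the drawings alone? The forecaster reasoned that the ethoxy oxygen would donate its lone pair into the double bond. It argued that this conjugation would have to be given up as C6 turned tetrahedral. The forecaster judged that the methoxymethyl arm would behave like a plain alkyl group with no such conjugation to lose. The forecaster expected the methoxymethyl member to have the lower barrier, and it guessed a figure for the gap.

Now the barriers. The setting, unless another is named: electronic energy, ωB97M-V/def2-TZVP//B3LYP-D3(BJ)/def2-SVP, the gas phase, with a barrier measured from the separated molecules. The blind forecast that the methoxymethyl member would have the lower barrier holds: the barrier in electronic energy above the separated molecules at ωB97M-V/def2-TZVP//B3LYP-D3(BJ)/def2-SVP in the gas phase for the ethoxy member, 9.5 kcal/mol, is higher than that for the methoxymethyl member, 1.7 kcal/mol. On the size of the gap, the blind forecast of 2.5 kcal/mol for the gap by which the methoxymethyl member would lie below the other, both barriers taken in electronic energy above the separated molecules at ωB97M-V/def2-TZVP//B3LYP-D3(BJ)/def2-SVP in the gas phase, came out 5.3 kcal/mol too small. Stated from one member to the other, the barrier in electronic energy above the separated molecules at ωB97M-V/def2-TZVP//B3LYP-D3(BJ)/def2-SVP in the gas phase of the ethoxy member lies 7.8 kcal/mol above that of the methoxymethyl member.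

A barrier alone says nothing of the structure at its top, so what has to be known next? Begin at the atom that carries the change, with the new bond C7-C6. C7-C6 at the transition state of the ethoxy member, 2.40 Å, is shorter than that bond at the transition state of the methoxymethyl member, 2.51 Å. And at the other end of the ring? C5-C9 at the transition state of the methoxymethyl member, 2.49 Å, is longer than that bond at the transition state of the ethoxy member, 2.40 Å. How do the two distances compare inside each member? C7-C6 at the transition state of the methoxymethyl member, 2.51 Å, and C5-C9, 2.49 Å, are about the same. C7-C6 at the transition state of the ethoxy member, 2.40 Å, and C5-C9, 2.40 Å, are about the same.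

Distances are one measure, and bond orders and charges are another. By bond order is meant the Wiberg bond order in the IAO basis, by charge the IAO charge, at B3LYP-D3(BJ)/def2-SVP. How evenly do the two new bonds come on? At the transition state of the methoxymethyl member, C5-C9 and C7-C6 are about equally far along. At the transition state of the ethoxy member, C5-C9 and C7-C6 are about equally far along. Where on the path does the saddle point stand? The transition state is early in both members.

What charge sits on the two alkene carbons? The charge on C6 at the transition state of the methoxymethyl member, -0.04 e, is more negative than that at the transition state of the ethoxy member, 0.17 e. The charge on C9 at the transition state of the ethoxy member, -0.24 e, is more negative than that at the transition state of the methoxymethyl member, -0.17 e. And on the two methylene ends? The two members are about the same in the charge on C7 and the charge on C5, all at the transition state.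

Where does the step end? The reaction energy in electronic energy between the separate, relaxed molecules of the two sides at ωB97M-V/def2-TZVP//B3LYP-D3(BJ)/def2-SVP in the gas phase for the methoxymethyl member, -74.2 kcal/mol, is lower than that for the ethoxy member, -70.2 kcal/mol.

What are the two barriers at the level of the geometries themselves? The barrier in electronic energy above the separated molecules at B3LYP-D3(BJ)/def2-SVP in the gas phase for the ethoxy member, 6.9 kcal/mol, is higher than that for the methoxymethyl member, -1.4 kcal/mol.

One question remains. Does the C7-C6 distance at the transition state go along with the barrier here?

In this pair the lower barrier in electronic energy above the separated molecules at ωB97M-V/def2-TZVP//B3LYP-D3(BJ)/def2-SVP in the gas phase goes with the longer C7-C6 distance at the transition state.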